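Start with the drawing, and look at which groups sit on and next to the reacting atoms: `C[CH:4]=[C:7]=O.FC(F)C[CH:3]=[O:8]>>C[C@@H:4]1[C:7](=O)[O:8][C@H:3]1CC(F)F`. As drawn, from left to right, this step is a [2+2] cycloaddition of a ketene with a carbonyl compound to a beta-lactone. What do you have on the left? Two molecules. The first is methylketene: C4 carries a methyl group, and C4-C7 is a double bond. The second is an aldehyde with C3-O8 as its carbonyl double bond. C3 carries a methylene group, and the next carbon along that chain bears two fluorine atoms, so neither fluorine sits on a reacting atom. And on the right? You have one molecule, a four-membered ring made of C3, C4, C7 and O8. Which bonds are new? Two bonds form: C4-C3 joins the methyl-bearing ketene carbon to the aldehyde carbon, and C7-O8 joins the central ketene carbon to the aldehyde oxygen. What has gone from the left side? Two double bonds: C4-C7 drops to a single bond, and C3-O8 drops to a single bond. Now look at C7 on the right: with C7-O8 in place, it is the carbonyl carbon of a cyclic ester. What else does the product drawing give you? C3 and C4 are stereocentres, each with its configuration drawn. Geometries, harmonic frequencies and energies are all computed at B3LYP-D3(BJ)/def2-SVP in the gas phase; throughout this class two molecules become one; each reaction energy is the difference between the separate, relaxed molecules of the two sides: what the product side has, less what the reactant side has. The electronic reaction energy of this step, -35.5 kcal/mol, becomes -30.5 kcal/mol with zero-point energy: the correction amounts to +5.0 kcal/mol. Zero-point energy is what vibrations hold even at absolute zero; one molecule made from two has more vibrations than the two had together. Over all 22,029 computed steps in which two molecules become one, whatever their class, none larger than 28 non-hydrogen atoms, the correction has a median of +4.5 kcal/mol, and four in five lie between +3.4 kcal/mol and +5.6 kcal/mol; for a similar step of a class not counted here: add 4.5 kcal/mol to its electronic reaction energy; margin 1.1 kcal/mol. That count is mostly of cycloadditions, though, and a whole class of any kind can lie outside its margin. For the 383 steps counted in this class alone the correction has a median of +4.8 kcal/mol and spans +4.2 kcal/mol to +5.2 kcal/mol in four cases of five; this step's own correction lies inside that range. Knowing the class sharpens the estimate: add 4.8 kcal/mol to the electronic reaction energy of a further step to reach the one with zero-point energy, margin 0.6 kcal/mol (how far that range reaches from its median); both margins are on the correction between the two kinds of energy, neither on the level's own error. For this step the coarser estimate is -31.0 kcal/mol, the computed value -30.5 kcal/mol: 0.5 kcal/mol away, inside the coarser rule's margin of 1.1 kcal/mol. By the class's rule the estimate is -35.5 kcal/mol plus 4.8 kcal/mol, or -30.7 kcal/mol: a gap of 0.2 kcal/mol to the computed -30.5 kcal/mol, inside that rule's margin of 0.6 kcal/mol; of the two the class's rule lands nearer.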